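`CC[C:1]1=[CH:7][C@@H:4](C)[C:8](=[O:2])[CH2:5]1`

The bonds that have to break are C4-C8 and C5-C8, the two links between the carbonyl carbon and the rest of the ring in `CC[C:1]1=[CH:7][C@@H:4](C)[C:8](=[O:2])[CH2:5]1>>CC[C:1](/[CH:7]=[CH:4]\C)=[CH2:5].[C-:8]#[O+:2]`. As drawn, from left to right, this step is a cheletropic loss of carbon monoxide from a cyclic ketone to a diene. The reactant is a five-membered cyclic ketone whose ring runs C1, C7, C4, C8, C5. C8 carries the carbonyl oxygen O2. C4 is a stereocentre bearing a methyl group and one hydrogen, C5 is a methylene group, C1 bears an ethyl group, and C7 bears one hydrogen. C7-C1 is the double bond of the ring, and it drops to a single bond. C4-C7 rises to a double bond, drawn with C1 and the methyl group cis across it. C1-C5 also rises to a double bond, with C5 as the methylene end of the diene. C8 and O2 depart as carbon monoxide: C8-O2 is drawn double in the ketone and triple in the product, with a formal negative charge on C8 and a formal positive charge on O2. No structure was relaxed in a solvent model: each such model acts on the gas-phase geometries as they are; barriers are heights above the reactant at its lowest located minimum; every barrier here is an electronic energy at B3LYP-D3(BJ)/def2-SVP. The barrier of this step is 59.5 kcal/mol in a conductor-like polarizable continuum model of acetonitrile, 60.9 kcal/mol in the SMD (solvation model based on density) continuum model of acetonitrile, a shift of +1.4 kcal/mol with the change of model. Across the 453 steps counted in this class, this change of model moves the barrier by +1.3 kcal/mol in the median; +1.0 kcal/mol to +2.1 kcal/mol covers eight of ten steps; this step belongs to those counted and lies within that span. If a further step of this class is in question, the class's rule gives that step's barrier in the SMD model of acetonitrile as the one in the conductor-like model of acetonitrile plus 1.3 kcal/mol; the margin on that is 0.8 kcal/mol (so far does the span reach from its median); that margin is on the change of model alone; at 0.8 kcal/mol the margin is over half of the median's 1.3 kcal/mol: the rule says which way the barrier shifts rather than how far. Carried out on this step, the rule gives 59.5 kcal/mol plus 1.3 kcal/mol, that is 60.8 kcal/mol, and the calculation in the SMD model of acetonitrile has 60.9 kcal/mol, and that leaves 0.1 kcal/mol, inside the margin; the barrier in the conductor-like model of acetonitrile, left as it is, lies 1.4 kcal/mol from the value computed in the SMD model of acetonitrile.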